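What the forecaster could see: the structures, the bonds that change, the level, the medium and what was asked. What it could not see: any number from the calculation.

The step as drawn: `c1cc(/[CH:9]=[CH:1]/[O:2][CH2:5][C:7]#[CH:3])ccn1>>c1cc([C@@H:9]([CH:3]=[C:7]=[CH2:5])[CH:1]=[O:2])ccn1`.

As drawn, from left to right, this step is a propargyl Claisen-type [3,3]-sigmatropic rearrangement to an allene.

Reading the drawing first. In the reactant the pyridine ring sits on C9, C9 is double-bonded to C1, C1 carries O2, O2 carries the methylene carbon C5, and C5 is joined to C7, which is triple-bonded to the end carbon C3. One bond forms and one breaks: C9-C3 forms, O2-C5 breaks. C1-O2 rises to a double bond, which makes C1 the aldehyde carbon of the product. C9-C1 drops to a single bond. C5-C7 rises to a double bond, and C7-C3 goes from triple to double, which leaves C3, C7 and C5 as the allene. The reacting atoms C9, C1, O2, C5, C7 and C3 make up a ring of six atoms.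

From these structures the forecaster reasoned that the step would create no charges and should be well behaved. It assumed the pyridine ring would take no direct part. It reasoned that the ring on C9 would conjugate with the C9-C1 double bond in the reactant and with radical-like character developing at C9 at the saddle. The forecaster expected this aryl group to bring the barrier down somewhat. The forecaster expected the linear carbon C3 to have to bend as it bonds, which would keep C9-C3 stretched at the saddle. O2-C5 should be stretched there too. The forecaster pictured an ordinary, roughly synchronous saddle. It concluded that the transition state would sit centrally between reactant and product.

Now the calculation, geometry to begin with. On the carbon-carbon side the path ends with a C9-C3 distance of 1.52 Å at the product end of the path. Back at the saddle point the optimised structure has a C9-C3 distance of 2.24 Å at the transition state. The forecast of 2.22 Å for C9-C3 came out 0.02 Å too short, which counts as a hit.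

The carbon-oxygen bond starts out with an O2-C5 distance of 1.42 Å at the reactant end of the path. The saddle point itself has an O2-C5 distance of 1.85 Å at the transition state. Concerning this bond, the forecast of 1.92 Å for O2-C5 came out 0.07 Å too long, which counts as a hit.

Energies next. For all of them, barriers are counted from the reactant at its lowest located minimum; unless something else is named they are given in free energy (low modes after Grimme, 1 atm), in the gas phase, at B3LYP-D3(BJ)/def2-TZVP//B3LYP-D3(BJ)/def2-SVP. The step as a whole comes with a reaction energy in free energy (low modes after Grimme, 1 atm) between the separate, relaxed molecules of the two sides at B3LYP-D3(BJ)/def2-TZVP//B3LYP-D3(BJ)/def2-SVP in the gas phase that comes to -20.2 kcal/mol. For the climb itself, the calculation gives a barrier in free energy (low modes after Grimme, 1 atm) above the reactant at its lowest located minimum at B3LYP-D3(BJ)/def2-TZVP//B3LYP-D3(BJ)/def2-SVP in the gas phase that comes to 24.3 kcal/mol. The blind forecast of 28.0 kcal/mol for the barrier in free energy (low modes after Grimme, 1 atm) above the reactant at its lowest located minimum at B3LYP-D3(BJ)/def2-TZVP//B3LYP-D3(BJ)/def2-SVP in the gas phase came out 3.7 kcal/mol too high.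

Last item for these notes: the look of the transition state. Bond orders are Wiberg bond orders in the IAO basis and charges are IAO charges, at B3LYP-D3(BJ)/def2-SVP. Around the oxygen end, the path starts with O2 with a charge of -0.31 e at the reactant end of the path and C5 with a charge of -0.05 e. The saddle point has O2 with a charge of -0.39 e at the transition state and C5 with a charge of -0.12 e. At the two carbons of the new bond, the path starts with C9 with a charge of -0.20 e at the reactant end of the path and C3 with a charge of -0.20 e. The saddle point has C9 with a charge of -0.17 e at the transition state and C3 with a charge of -0.16 e.

For the two drawn changes, the saddle point carries C9-C3 with a bond order of 0.30 and O2-C5 with a bond order of 0.48. Elsewhere in the ring the calculation has C1-O2 with a bond order of 1.40, C5-C7 with a bond order of 1.37 and C9-C1 with a bond order of 1.43. The old triple bond appears as C7-C3 with a bond order of 2.46.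

How far have the bonds come? C9-C3 stands at 30% of its change in bond order, and O2-C5 stands at 49% of its change in bond order. The two forming and breaking bonds have made 39% of their change in bond order on average. Along the path the bonds change in one stage. As for where the saddle point sits on the path, the blind forecast that the transition state would be central does not hold: the saddle point is early.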